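`C[N-:2][N+:8]#[C:4]C(F)(F)F.NC(=O)[CH:1]=[CH2:5]`

C4-C1 and N2-C5 are the two bonds you have to make in `C[N-:2][N+:8]#[C:4]C(F)(F)F.NC(=O)[CH:1]=[CH2:5]>>C[N:2]1[N:8]=[C:4](C(F)(F)F)[C@H:1](C(N)=O)[CH2:5]1`. As drawn, from left to right, this step is a 1,3-dipolar cycloaddition of a nitrile imine to an alkene.

What do you have on the left? Start with `C[N-:2][N+:8]#[C:4]C(F)(F)F`, a chain of three reacting atoms. N2 carries a methyl group and a formal negative charge, N8 carries a formal positive charge, and C4, at the far end of a triple bond to N8, bears a trifluoromethyl group. Its partner is acrylamide, `[CH2:5]=[CH:1]C(N)=O`. C1 and C5 share the double bond, C1 carries the amide group and one hydrogen, and C5 is the methylene end.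

And on the right? You find one neutral molecule, `C[N:2]1[CH2:5][C@@H:1](C(N)=O)[C:4](C(F)(F)F)=[N:8]1`, with a ring of five atoms running from N2 to N8, C4, C1, C5 and back to N2. Which bonds are gone? As drawn, none breaks outright: C1-C5 drops to a single bond, and C4-N8, triple on the left, is a double bond on the right. What is new at the atoms? C1 is now a stereocentre, with one configuration drawn, and C5 is a ring methylene bonded to N2. Neither nitrogen has a formal charge on this side.

Electronic energies in the gas phase are used throughout; the two levels differ in how the energy is computed, not in the structures: the geometries are those of B3LYP-D3(BJ)/def2-SVP; a reaction energy is the difference between the separate, relaxed molecules of the two sides. The reaction energy of this step is -64.2 kcal/mol at B3LYP/def2-SVP, -71.8 kcal/mol at B3LYP-D3(BJ)/def2-SVP: a shift of -7.6 kcal/mol. Within the class, over 323 counted steps, the median shift is -7.1 kcal/mol and eight of ten fall between -9.2 kcal/mol and -5.6 kcal/mol; this step is among those counted and lies inside that span. For a further step of this class, take 7.1 kcal/mol off its reaction energy at B3LYP/def2-SVP to estimate the one at B3LYP-D3(BJ)/def2-SVP; 2.1 kcal/mol is the margin, that span's farthest reach from its median; it is the shift's spread that the margin measures: how near either level comes to the true value is another matter. This step by the rule: -64.2 kcal/mol less 7.1 kcal/mol comes to -71.3 kcal/mol; at B3LYP-D3(BJ)/def2-SVP the calculation gives -71.8 kcal/mol; the two values lie 0.5 kcal/mol apart, inside the margin.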